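Look at the two ends of the three-carbon chain in `CC(C)(C)O/[CH:1]=[CH:6]/[CH2:8][B:4](Cl)Cl>>CC(C)(C)O[C@H:1]([CH:6]=[CH2:8])[B:4](Cl)Cl`: on the left, C1 carries a tert-butoxy group through its oxygen, and C8 is a methylene carrying B4, and B4 in turn holds two chlorines.

The step drawn here, read from left to right, is a 1,3-borotropic shift of an allylboron compound.

The molecule on the left is a tert-butyl enol ether: the double bond joins C1 and C6, and the drawing puts the oxygen and C8 trans across that double bond. On the right stands an isomer, a terminal alkene in which C6 and C8 are the doubly bonded pair. One bond is new on the product side, B4-C1, and one is gone, B4-C8: boron passes from C8 to C1. In the same step, C6-C1 drops to a single bond and C8-C6 rises to a double bond. C8 starts as a saturated methylene and ends as the terminal carbon of a vinyl group, with two hydrogens as its sole substituents. C1 ends as a saturated carbon bearing four different groups: the tert-butoxy oxygen, boron, the vinyl group and a hydrogen. The product is drawn with one defined configuration at that stereocentre, and the reactant has no stereocentre.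

The geometries come from B3LYP-D3(BJ)/def2-SVP and stay the same at both levels; the comparison is of electronic energies in the gas phase; reaction energies are differences between the reactant and the product, each at its lowest located minimum. This step's reaction energy reads 10.4 kcal/mol at B3LYP/def2-SVP and 8.5 kcal/mol at B3LYP-D3(BJ)/def2-SVP; that is a shift of -1.9 kcal/mol. In this class, with 211 steps counted, shifts run from -2.9 kcal/mol to -0.8 kcal/mol in eight cases of ten, with a median of -1.9 kcal/mol; this step, one of those counted, lies inside that span. As to a further step of the class, the estimate of the reaction energy at B3LYP-D3(BJ)/def2-SVP is the value at B3LYP/def2-SVP less 1.9 kcal/mol, allowing 1.1 kcal/mol, as far as that span reaches from the median; it is the shift's spread that the margin measures: how near either level comes to the true value is another matter. Worked on this step, 10.4 kcal/mol less 1.9 kcal/mol makes 8.5 kcal/mol: the value at B3LYP-D3(BJ)/def2-SVP, to the tenth.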